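`C1CCC(/[CH:1]=[CH:7]/[CH2:6][SiH3:2])C1>>C1CCC([C@@H:1]([SiH3:2])[CH:7]=[CH2:6])C1`

`FC(F)(F)c1ccc(/[CH:1]=[CH:7]/[CH2:6][SiH3:2])cc1>>FC(F)(F)c1ccc([C@@H:1]([CH:7]=[CH2:6])[SiH3:2])cc1`

The two reactions shown share their class: either one, taken from left to right as drawn, is a 1,3-silyl shift of an allylsilane.

The cyclopentyl member and the 4-(trifluoromethyl)phenyl member share a three-carbon chain, C1, C7 and C6, and a silyl group attached through its silicon atom Si2. On the left-hand side of each reaction stands an allylsilane: C1 carries a double bond to C7, C7 is singly bonded to the methylene carbon C6, and C6 bears Si2. On the right-hand side stands an isomer, with Si2 on C1 and a terminal vinyl unit made of C7 and C6. The right-hand side has the new bond Si2-C1, and Si2-C6 is lost. C6-C7 rises to a double bond, and C7-C1 drops to a single bond. On the right-hand side C1 is a stereocentre, bearing hydrogen, Si2, C7 and the varied group. That group is the one change from member to member: a saturated five-membered carbon ring in the cyclopentyl member, a benzene ring carrying a trifluoromethyl group in the 4-(trifluoromethyl)phenyl member. On both sides it is bonded directly to C1, an atom whose bonds change. The trifluoromethyl group itself stands further off, on the ring carbon para to the one attached to C1.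

Reaction energies are ranked with their signs, the more negative being the lower, and not ranked at 1.0 kcal/mol or less apart; what is compared throughout is the reaction energy at B3LYP-D3(BJ)/def2-SVP in the gas phase; right-hand side less left-hand side, taken between the reactant and the product, each at its lowest located minimum: that is either member's reaction energy; the four numbers rest on the structures optimised at B3LYP-D3(BJ)/def2-SVP, on which the harmonic frequencies are computed at the same level; the conditions behind a free energy are an ideal gas at 1 atm for each molecule, and 298.15 K. Taken in electronic energy, the reaction energy is 3.5 kcal/mol in the cyclopentyl member's case and 6.5 kcal/mol in the 4-(trifluoromethyl)phenyl member's: the cyclopentyl member is lower in reaction energy by 3.0 kcal/mol. The cyclopentyl member has a reaction energy of 5.1 kcal/mol in free energy, the 4-(trifluoromethyl)phenyl member one of 6.9 kcal/mol; the cyclopentyl member's reaction energy is the lower of the two, by 1.8 kcal/mol. Subtracting the cyclopentyl member's reaction energy from the 4-(trifluoromethyl)phenyl member's gives the energy of a formal exchange: the 4-(trifluoromethyl)phenyl member's reaction forwards, the cyclopentyl member's backwards. Between electronic energy and free energy the shifts in reaction energy are +1.6 kcal/mol for the cyclopentyl member, +0.4 kcal/mol for the 4-(trifluoromethyl)phenyl member; the difference reads +3.0 kcal/mol in electronic energy and +1.8 kcal/mol in free energy and so changes by 1.2 kcal/mol. In this class, where 253 pairs of 195 reactions are counted, 0.4 kcal/mol is the median size of a difference's change, 0.4 kcal/mol that of a reaction energy's shift; in eight pairs out of ten the change is 1.0 kcal/mol or less; a lower member is named in electronic energy in 141 pairs; in free energy that member stays lower in 119, gives way in none, and the call is too close in 22; the pairs counted for the class include this pair. Looking ahead to the next pair of this class, the difference in electronic energy is kept as the estimate in free energy, with 1.0 kcal/mol either way covering eight cases out of ten; the lower member stays the lower in 119 of 141 pairs that can be ranked; here the difference is no steadier than a single reaction energy, whose median shift is 0.4 kcal/mol against 0.4 kcal/mol; what is measured is the change of the kind of energy, not the error of the harmonic treatment. Held against that rule, this pair's difference changes by 1.2 kcal/mol, outside the rule's 1.0 kcal/mol; the cyclopentyl member stays the lower member, in electronic energy and in free energy.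

How often such an estimate holds was counted on some computed cases of the class; for further cases it may hold less often.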